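In `C/[N+:8]([O-:6])=[CH:5]/c1ccc(Cl)cc1.FC(F)(F)[C:4]#[CH:9]>>C[N:8]1[O:6][CH:9]=[C:4](C(F)(F)F)[C@H:5]1c1ccc(Cl)cc1`, two bonds have to be made, C5-C4 and O6-C9, while C5-N8 drops to a single bond and C4-C9, a triple bond on the left, is a double bond on the right. As drawn, from left to right, this step is a 1,3-dipolar cycloaddition of a nitrone to an alkyne. The left side holds two separate molecules. One is the nitrone, which carries a positive formal charge on N8 and a negative formal charge on O6. Its carbon end, C5, bears one hydrogen and a para-chlorophenyl ring, and a methyl group stands on N8. As drawn, the methyl group and the chlorophenyl ring lie on opposite sides of the C5-N8 double bond. The other molecule is a terminal alkyne: its inner carbon, C4, bears a trifluoromethyl group, and its outer carbon, C9, bears a hydrogen. The right side holds one neutral molecule, with a five-membered ring of N8, O6, C9, C4 and C5 and no formal charges left on N8 or O6. C5 is a stereocentre in this product, and the drawing gives one of its two mirror forms. Within the ring, the trifluoromethyl group on C4 and the chlorophenyl ring on C5 stand on adjacent carbons, and the hydrogen of C9 stands on the carbon attached to O6. A single level serves throughout, B3LYP-D3(BJ)/def2-SVP in the gas phase, for geometries and harmonic frequencies too; throughout this class two molecules become one; each reaction energy is the difference between the separate, relaxed molecules of the two sides: what the product side has, less what the reactant side has. The electronic reaction energy of this step, -52.7 kcal/mol, becomes -49.2 kcal/mol with zero-point energy: the correction amounts to +3.5 kcal/mol. Zero-point energy is what vibrations hold even at absolute zero; one molecule made from two has more vibrations than the two had together. Over all 22,029 computed steps in which two molecules become one, whatever their class, none larger than 28 non-hydrogen atoms, the correction has a median of +4.5 kcal/mol, and four in five lie between +3.4 kcal/mol and +5.6 kcal/mol; for a similar step of a class not counted here: add 4.5 kcal/mol to its electronic reaction energy; margin 1.1 kcal/mol. That count is mostly of cycloadditions, though, and a whole class of any kind can lie outside its margin. Among 424 counted steps of this class the median correction is +3.9 kcal/mol; +3.3 kcal/mol to +4.3 kcal/mol holds four in five; this step's own correction lies inside that range. On a further step of the class the estimate of the reaction energy with zero-point energy is its electronic reaction energy plus 3.9 kcal/mol, give or take 0.6 kcal/mol, that range's farthest reach from its median; the margins told here describe the correction's spread, not the reaction energy's accuracy. The coarser rule, worked on this step, gives -48.2 kcal/mol where the calculation has -49.2 kcal/mol: 1.0 kcal/mol apart, inside the coarser rule's margin of 1.1 kcal/mol. By the class's rule the estimate is -52.7 kcal/mol plus 3.9 kcal/mol, or -48.8 kcal/mol: a gap of 0.4 kcal/mol to the computed -49.2 kcal/mol, inside that rule's margin of 0.6 kcal/mol; the nearer estimate is the class's.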